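What can be read off the drawings alone? The first molecule, `N[C:2](N)=[NH:4]`, has a carbon, C2, that carries two amino groups and is doubly bonded to the imino nitrogen N4. The second, `[H]/N=N/[C:8](=[C:7]=O)[NH2:6]`, is a ketene: C7 is doubly bonded to an oxygen on one side and to C8 on the other. C8 bears the amino nitrogen N6, which holds H6, and an azo group. In the product `[H]/N=N/[C:8]([C:7](=O)[C:2](N)(N)[NH2:4])=[N:6]\[H]` C2 is a saturated carbon with three amino groups. The bond C2-C7 forms, the bond N4-H6 forms, and the bond N6-H6 breaks. The reacting atoms N4, C2, C7, C8, N6 and H6 form a ring of six atoms at the transition state.

What would somebody say who had only these drawings? The forecaster reasoned that C2 is no ordinary nucleophile and that the guanidine would have to give up its delocalisation to become a saturated carbon. It thought that this loss and the demand of passing H6 across the ring should make the step costly. On the sequence, the forecaster argued that C2 would attack C7 first, though it was probably mistaken to cast C2 as the nucleophilic site, which in a guanidine is the imino nitrogen. It reasoned that the oxygen could take up negative charge and, mistakenly, that the three nitrogens could share the positive charge, so that carbon-carbon bonding should be tolerated before any hydrogen moves; in fact that bonding makes C2 saturated, and the nitrogens cannot then share a charge through it. The forecaster pictured a carbon-carbon stage and then a hydrogen stage, all within one transition state. It expected a transition state already carrying carbon-carbon bonding and so resembling the product.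

Before any of this can be tested, two conventions have to be fixed. On the energies: what follows is electronic energy at B3LYP-D3(BJ)/def2-SVP in the gas phase wherever nothing else is named, with each barrier counted from the complex of the two partners. On the counting of bonds: the charges are IAO charges and the bond orders are of Wiberg's kind, in the IAO basis.

Where is the top of the path, and where do the three bonds stand there? In the calculation, at 47% of the stretch of the path in which the bonds change the electronic energy at B3LYP-D3(BJ)/def2-SVP in the gas phase is 36.1 kcal/mol above the complex of the two partners, with C2-C7 at 2.23 Å (bond order 0.25), N4-H6 at 1.06 Å (0.77), N6-H6 at 1.81 Å (0.13). About its position, the blind forecast that the transition state would be late holds: judged by how far the bond changes have come, the transition state is late.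

Which bond moves when? The place at which each bond is half changed answers that. For the hydrogen's old bond, N6-H6 is half changed at 15% of the stretch of the path in which the bonds change, and for its new one, N4-H6 is half changed at 15% of that stretch. For the carbon-carbon bond, C2-C7 is half changed at 64% of that stretch. The blind forecast that C2-C7 would change before N6-H6 along the path does not hold: along the path C2-C7 lags behind N6-H6. As to the number of stages, the forecast that the path would run in two stages does not hold: along the path the bonds change in one stage.

What remains to be looked at is the product end of the stretch, with the carbon-carbon distance and the energy there. The computed path shows that at 100% of the stretch of the path in which the bonds change the electronic energy at B3LYP-D3(BJ)/def2-SVP in the gas phase is 22.1 kcal/mol above the complex of the two partners, with C2-C7 at 1.64 Å (bond order 0.82), N4-H6 at 1.02 Å (0.88), N6-H6 at 2.09 Å (0.04).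

How high is the step, then? The path's own level yields a barrier of 36.1 kcal/mol in electronic energy above the complex of the two partners at B3LYP-D3(BJ)/def2-SVP in the gas phase. A second level, applied to the same geometries, has a barrier of 40.6 kcal/mol in electronic energy above the complex of the two partners at ωB97M-V/def2-TZVP//B3LYP-D3(BJ)/def2-SVP in the gas phase. Concerning the height, the blind forecast of 32.0 kcal/mol for the barrier in electronic energy above the complex of the two partners at B3LYP-D3(BJ)/def2-SVP in the gas phase lies 4.1 kcal/mol under the calculated value.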